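Start with the groups that sit at the reacting atoms, and read them off this drawing: `C=C[C:6]#[N+:5][O-:2].CC(C)(Br)[CH:3]=[O:4]>>C=C[C:6]1=[N:5][O:2][C@H:3](C(C)(C)Br)[O:4]1`. As drawn, from left to right, this step is a 1,3-dipolar cycloaddition of a nitrile oxide to a carbonyl group. What do you see on the left? Two separate molecules. In the nitrile oxide, a vinyl group stands on C6, and C6 is triply bonded to N5. N5 carries a positive formal charge and O2 a negative one. In the aldehyde, C3 bears one hydrogen and a tertiary carbon with a bromine and two methyl groups, and O4 is double bonded to C3. And on the right? One molecule, free of formal charges, with a five-membered ring that runs C6, N5, O2, C3, O4. Which bonds are new? You find two of them: O2-C3 forms, joining the oxygen of the nitrile oxide to the aldehyde carbon, and C6-O4 forms, joining the carbonyl oxygen to the carbon that holds the vinyl group. What is gone? No pair of atoms comes apart in the drawing: O4-C3 drops to a single bond, and C6-N5 stands as a double bond where the left side has a triple one. Now look at C3 on the right: it carries four different substituents, and the drawing gives it one definite configuration. The two reaction energies told here are taken between the separate, relaxed molecules of the two sides, as the product side's energy less the reactant side's; geometries, harmonic frequencies and energies are all computed at B3LYP-D3(BJ)/def2-SVP in the gas phase; throughout this class two molecules become one. The electronic reaction energy of this step, -35.3 kcal/mol, becomes -31.1 kcal/mol with zero-point energy: the correction amounts to +4.2 kcal/mol. Every vibration keeps some energy even at absolute zero, its zero-point energy; two molecules end as one, so free motion has turned into further vibrations, and the product side holds more zero-point energy. Across all classes, over 22,029 computed steps in which two molecules become one (none larger than 28 non-hydrogen atoms), around a median of +4.5 kcal/mol, four in five of the corrections lie from +3.4 kcal/mol to +5.6 kcal/mol; a step of an unknown class can go by this: add 4.5 kcal/mol to its electronic reaction energy, give or take 1.1 kcal/mol. That margin comes from the classes counted, most of them cycloadditions, and holds less often outside them. In this one class 73 steps are counted: median correction +3.8 kcal/mol, four fifths of them between +3.1 kcal/mol and +4.8 kcal/mol; this step's own correction lies inside that range. To estimate the reaction energy with zero-point energy of a further step of this class, add 3.8 kcal/mol to its electronic reaction energy and allow 1.0 kcal/mol, that range's farthest reach from its median; both margins are on the correction between the two kinds of energy, neither on the level's own error. The coarser rule, worked on this step, gives -30.8 kcal/mol where the calculation has -31.1 kcal/mol: 0.3 kcal/mol apart, inside the coarser rule's margin of 1.1 kcal/mol. The class's rule on this step: -35.3 kcal/mol plus 3.8 kcal/mol gives -31.5 kcal/mol, 0.4 kcal/mol from the computed -31.1 kcal/mol, inside the class's margin of 1.0 kcal/mol; on this step the rule by the count of molecules is the closer of the two. This step's electronic reaction energy is better taken from ωB97M-V/def2-TZVP, which on the same geometries gives -43.4 kcal/mol.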